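Question: for the union of two molecules of `CC(Cl)=C=O` to the lactone `C/C(Cl)=[C:6]1/[O:5][C:3](=O)[C@:7]1(C)Cl`, how high is the barrier, and from where and by which method is it counted?

Read the structures as drawn. In each reactant the carbon at one end of the cumulated system carries a methyl group and a chlorine; the middle carbon carries the oxygen. In one molecule the reacting atoms are C7, which bears methyl and chlorine, and its neighbour C3. In the other they are the middle carbon C6 and its oxygen O5. C7-C6 forms and C3-O5 forms, so a four-membered ring closes. In the product C7 has four different neighbours, and C6 keeps a double bond to the carbon outside the ring.

The forecaster reasoned that the middle carbon of the second molecule would be attacked readily by the end carbon of the first. It thought that the chlorine would make this carbon a still readier target, and that the methyl group at C7 would take back part of that gain. For the reaction energy, the forecaster argued that trading two cumulated double bonds for two single bonds, a carbonyl group and an alkene should release energy despite the small ring.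

Now the convention: unless something else is named, an energy here is an electronic energy at ωB97M-V/def2-TZVP on geometries from B3LYP-D3(BJ)/def2-SVP in the gas phase, and a barrier is counted from the separated molecules. The saddle point then lies at a 17.5 kcal/mol barrier in electronic energy above the separated molecules at ωB97M-V/def2-TZVP//B3LYP-D3(BJ)/def2-SVP in the gas phase. On this height, the blind forecast of 24.0 kcal/mol for the barrier in electronic energy above the separated molecules at ωB97M-V/def2-TZVP//B3LYP-D3(BJ)/def2-SVP in the gas phase was 6.5 kcal/mol too high. Across the whole step the calculation finds a reaction energy of -41.9 kcal/mol in electronic energy between the separate, relaxed molecules of the two sides at ωB97M-V/def2-TZVP//B3LYP-D3(BJ)/def2-SVP in the gas phase. The blind forecast of -20.0 kcal/mol for the reaction energy in electronic energy between the separate, relaxed molecules of the two sides at ωB97M-V/def2-TZVP//B3LYP-D3(BJ)/def2-SVP in the gas phase was 21.9 kcal/mol too high.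

The starting point of the count comes next. The two molecules can meet in a complex ahead of the saddle point, and from there one obtains a 22.0 kcal/mol barrier in electronic energy above the complex of the two partners at ωB97M-V/def2-TZVP//B3LYP-D3(BJ)/def2-SVP in the gas phase. At the level of the geometries, counted from the complex of the two partners the barrier in electronic energy at B3LYP-D3(BJ)/def2-SVP in the gas phase is 7.2 kcal/mol higher than counted from the separated molecules. Keep basis-set superposition in mind: with a double-zeta basis, partners that sit close use each other's basis functions, so the complex and the saddle point both come out a few kcal/mol too low relative to the separated molecules.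

Then the method, on unchanged geometries: with the saddle point and the minima on both sides kept as optimised at B3LYP-D3(BJ)/def2-SVP, the barrier in electronic energy above the separated molecules in the gas phase comes to 14.4 kcal/mol at B3LYP-D3(BJ)/def2-SVP, 13.7 kcal/mol at B3LYP-D3(BJ)/6-31G(d), 17.3 kcal/mol at B3LYP-D3(BJ)/def2-TZVP and 17.5 kcal/mol at ωB97M-V/def2-TZVP. Against the geometry's own level, in electronic energy in the gas phase, the change from B3LYP-D3(BJ)/def2-SVP to B3LYP-D3(BJ)/def2-TZVP//B3LYP-D3(BJ)/def2-SVP raises the barrier, counted from the separated molecules, by 2.8 kcal/mol. With the other small basis, in electronic energy in the gas phase, the change from B3LYP-D3(BJ)/def2-SVP to B3LYP-D3(BJ)/6-31G(d)//B3LYP-D3(BJ)/def2-SVP moves the barrier, counted from the separated molecules, by 0.8 kcal/mol, which counts as about the same.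

The medium stands at the end. For the polar solvent, going from the gas phase to the SMD (solvation model based on density) continuum model of acetonitrile at B3LYP-D3(BJ)/def2-SVP, in electronic energy, lowers the barrier, counted from the separated molecules, by 2.1 kcal/mol. For the second solvent, going from the gas phase to the SMD (solvation model based on density) continuum model of toluene at B3LYP-D3(BJ)/def2-SVP, in electronic energy, moves the barrier, counted from the separated molecules, by 0.6 kcal/mol, which counts as about the same.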